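The carbon-sulfur-oxygen chain of `Fc1c(F)c(F)c(/[CH:9]=[S+:7]/[O-:1])c(F)c1F` has a pentafluorophenyl ring and one hydrogen on C9, a double bond from C9 to S7, and O1 on S7, with formal charges of plus on S7 and minus on O1. The partner `FC(F)(F)[C:2]#[CH:4]` has a triple bond between two different carbons: C2 bears the trifluoromethyl group and C4 bears hydrogen. Two orientations of the pair are possible, and two new bonds form on each. One path, called substituted carbon at oxygen, joins C9 to C4 and O1 to C2: `Fc1c(F)c(F)c(/[CH:9]=[S+:7]/[O-:1])c(F)c1F.FC(F)(F)[C:2]#[CH:4]>>Fc1c(F)c(F)c([C@H:9]2[S:7][O:1][C:2](C(F)(F)F)=[CH:4]2)c(F)c1F`. The other path, called substituted carbon at carbon, joins C9 to C2 and O1 to C4: `Fc1c(F)c(F)c(/[CH:9]=[S+:7]/[O-:1])c(F)c1F.FC(F)(F)[C:2]#[CH:4]>>Fc1c(F)c(F)c([C@@H:9]2[S:7][O:1][CH:4]=[C:2]2C(F)(F)F)c(F)c1F`. On each path C9-S7 drops to a single bond, and the triple bond between C2 and C4 ends as a double bond. Each product holds a five-membered ring of C9, S7, O1, C2 and C4, and the two rings differ in where the trifluoromethyl group stands.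

From the structures alone, the forecaster reasoned that the alkyne would be electron poor. It expected the filled orbital of the dipole to meet the empty orbital of the alkyne. The forecaster thought that C9 would be the nucleophilic end of the dipole, probably mistakenly, since in this sulfine that end is more likely O1. The forecaster reasoned that the trifluoromethyl group would pull density away from C2 and leave C4 as the better acceptor site. On the forecaster's premises, matching the largest orbital coefficients would then pair C9 with C4 and O1 with C2. The forecaster argued that the other path would bring the trifluoromethyl group toward the pentafluorophenyl ring on C9. The forecaster expected that the substituted carbon at oxygen path would have the lower barrier, and it guessed a size for the gap between the two.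

The level is ωB97M-V/def2-TZVP//B3LYP-D3(BJ)/def2-SVP in the gas phase and the energies are given in electronic energy, unless something else is named; a barrier is counted from the separated molecules. On the order of the two barriers, the blind forecast that the substituted carbon at oxygen path would have the lower barrier does not hold: the barrier in electronic energy above the separated molecules at ωB97M-V/def2-TZVP//B3LYP-D3(BJ)/def2-SVP in the gas phase on the substituted carbon at oxygen path, 19.4 kcal/mol, is higher than that on the substituted carbon at carbon path, 16.0 kcal/mol. The blind forecast of 2.5 kcal/mol for the gap by which the substituted carbon at oxygen path would lie below the other, both barriers taken in electronic energy above the separated molecules at ωB97M-V/def2-TZVP//B3LYP-D3(BJ)/def2-SVP in the gas phase, came out 5.9 kcal/mol too large. Set side by side, the barrier in electronic energy above the separated molecules at ωB97M-V/def2-TZVP//B3LYP-D3(BJ)/def2-SVP in the gas phase of the substituted carbon at carbon path lies 3.4 kcal/mol below that of the substituted carbon at oxygen path. The substituted carbon at carbon path is favoured over the substituted carbon at oxygen path, of the paths computed.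

What do the two saddle points look like? At each transition state the reacting atoms form a ring of five atoms. Charges are IAO charges and bond orders are Wiberg bond orders in the IAO basis, at B3LYP-D3(BJ)/def2-SVP. The transition state is early in both paths. The two new bonds of each path are the next question. C9-C4 has made 32% of its change in bond order at the transition state of the substituted carbon at oxygen path, and O1-C2 has made 30% of its change in bond order. On the rival path, C9-C2 has made 28% of its change in bond order at the transition state of the substituted carbon at carbon path, and O1-C4 has made 32% of its change in bond order. O1-C4 and C9-C2 are about equally far along at the transition state of the substituted carbon at carbon path.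

The charges come next, beginning with the two alkyne carbons. The calculation places -0.21 e on C4 at the transition state of the substituted carbon at oxygen path, beside -0.01 e on C2. The rival saddle point has -0.17 e on C2 at the transition state of the substituted carbon at carbon path, beside -0.05 e on C4. At the two ends of the sulfine chain, the two paths are about the same in the charge on C9 and the charge on O1, all at the transition state.

Two further comparisons remain. For the products, the reaction energy in electronic energy between the separate, relaxed molecules of the two sides at ωB97M-V/def2-TZVP//B3LYP-D3(BJ)/def2-SVP in the gas phase on the substituted carbon at oxygen path, -55.7 kcal/mol, is higher than that on the substituted carbon at carbon path, -59.5 kcal/mol. The barrier in electronic energy above the separated molecules at B3LYP-D3(BJ)/def2-SVP in the gas phase on the substituted carbon at carbon path, 5.3 kcal/mol, is lower than that on the substituted carbon at oxygen path, 10.3 kcal/mol.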